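Start with what sits around the reacting atoms. The small partner, `[CH:4]#[N+:5][NH-:2]`, is a chain of three heavy atoms: C4 bears one hydrogen, N5 in the middle carries the formal positive charge, and N2 at the other end bears one hydrogen and the formal negative charge. The alkene partner, `[CH2:7]=[C:8](C)C(=O)N(C)C`, has an unsubstituted methylene end, C7, and a carbon C8 that holds both a methyl group and the dimethylamide carbonyl. In the product `CN(C)C(=O)[C@:8]1(C)[CH:4]=[N:5][NH:2][CH2:7]1` the bonds C4-C8 and N2-C7 are new bonds. C8 now has four carbon neighbours. The bond C8-C7 drops to a single bond, and the triple bond drawn between C4 and N5 is drawn double in the product. At the saddle point the reacting atoms form a ring of five atoms, and the amide carbonyl is s-trans to the reacting C8-C7 double bond.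

From the structures alone the forecaster reasoned that the dipole is small and reactive and that the amide group keeps the alkene activated. It reasoned that the natural pairing would put the dipole carbon on the methylene end. Joining C4 to the substituted carbon should therefore cost something extra, so the forecaster expected a barrier above that of the parent additions. For the reaction energy the forecaster argued that a weak pi bond and a high-energy dipole would be traded for two sigma bonds, and it thought that lost conjugation at the amide would trim the gain.

How high is the climb? A convention is needed here: what follows is electronic energy at ωB97M-V/def2-TZVP on geometries from B3LYP-D3(BJ)/def2-SVP in the gas phase wherever nothing else is named, with each barrier counted from the separated molecules. The saddle point then comes with a barrier of 7.8 kcal/mol in electronic energy above the separated molecules at ωB97M-V/def2-TZVP//B3LYP-D3(BJ)/def2-SVP in the gas phase. On the height of the climb, the blind forecast of 12.0 kcal/mol for the barrier in electronic energy above the separated molecules at ωB97M-V/def2-TZVP//B3LYP-D3(BJ)/def2-SVP in the gas phase lies 4.2 kcal/mol over the calculated value. The product side is reached with a -64.6 kcal/mol reaction energy in electronic energy between the separate, relaxed molecules of the two sides at ωB97M-V/def2-TZVP//B3LYP-D3(BJ)/def2-SVP in the gas phase. The blind forecast of -52.0 kcal/mol for the reaction energy in electronic energy between the separate, relaxed molecules of the two sides at ωB97M-V/def2-TZVP//B3LYP-D3(BJ)/def2-SVP in the gas phase lies 12.6 kcal/mol over the calculated value.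

That same saddle point can be quoted in other kinds of energy. With vibrations at their zero level included, the calculation has a barrier of 9.4 kcal/mol in electronic energy with zero-point energy above the separated molecules at ωB97M-V/def2-TZVP//B3LYP-D3(BJ)/def2-SVP in the gas phase. Next in line stands a barrier of 8.6 kcal/mol in enthalpy above the separated molecules at ωB97M-V/def2-TZVP//B3LYP-D3(BJ)/def2-SVP in the gas phase. The step to free energy yields a barrier of 21.6 kcal/mol in free energy (harmonic, 1 atm) above the separated molecules at ωB97M-V/def2-TZVP//B3LYP-D3(BJ)/def2-SVP in the gas phase. Treating the softest vibrations differently leaves a barrier of 21.8 kcal/mol in free energy (low modes after Grimme, 1 atm) above the separated molecules at ωB97M-V/def2-TZVP//B3LYP-D3(BJ)/def2-SVP in the gas phase. The standard state of a free energy for dissolved species is a fixed reference concentration of one mole per litre for every species, in place of a reference pressure. On that footing the calculation has a barrier of 19.7 kcal/mol in free energy (harmonic, 1 M) above the separated molecules at ωB97M-V/def2-TZVP//B3LYP-D3(BJ)/def2-SVP in the gas phase.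

The other choice is where the count begins. The two partners form a complex on their way in, and from there the same saddle point stands as a barrier of 14.8 kcal/mol in electronic energy above the complex of the two partners at ωB97M-V/def2-TZVP//B3LYP-D3(BJ)/def2-SVP in the gas phase. The free energy from that zero comes as a barrier of 17.8 kcal/mol in free energy (harmonic, 1 atm) above the complex of the two partners at ωB97M-V/def2-TZVP//B3LYP-D3(BJ)/def2-SVP in the gas phase.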